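`O=[C:5]1[CH2:6][C:1](c2c(F)c(F)c(F)c(F)c2F)=[CH:4][CH2:8][O:2]1`

As drawn, a pentafluorophenyl group sits on C1, an alkene carbon of the ring whose partner C4 bears one hydrogen, and two methylene carbons stand beside this alkene unit, C6 next to C1 and C8 next to C4: `O=[C:5]1[CH2:6][C:1](c2c(F)c(F)c(F)c(F)c2F)=[CH:4][CH2:8][O:2]1>>O=[C:5]=[O:2].Fc1c(F)c(F)c([C:1](=[CH2:6])[CH:4]=[CH2:8])c(F)c1F`. As drawn, from left to right, this step is a retro-hetero-Diels-Alder loss of carbon dioxide from a 3,6-dihydro-2-pyranone to a diene. On the left stands a single molecule, the cyclic ester `O=[C:5]1[CH2:6][C:1](c2c(F)c(F)c(F)c(F)c2F)=[CH:4][CH2:8][O:2]1`, whose six-membered ring holds five carbons and one oxygen. Its ester group spans the carbonyl carbon C5, the carbonyl oxygen outside the ring and the ring oxygen O2. On the right stand two molecules, carbon dioxide `O=[C:5]=[O:2]` and the diene `[CH2:8]=[CH:4][C:1](=[CH2:6])c1c(F)c(F)c(F)c(F)c1F`. Carbon dioxide holds C5, O2 and the carbonyl oxygen; the diene holds C6, C1, C4 and C8 as its four-carbon chain. Two ring bonds break: C6-C5, which joins a methylene carbon to the carbonyl carbon, and C8-O2, which joins the other methylene carbon to the ring oxygen. No bond joins two atoms that were unconnected in the reactant. What is new on the product side lies in bonds already present: C6-C1 rises to a double bond, C4-C8 rises to a double bond, O2-C5 rises to a double bond, and C1-C4 drops to a single bond. C6 and C8 are the terminal carbons of the diene chain; C1 and C4 are its inner carbons. The class is one in which one molecule becomes two; a single level serves throughout, B3LYP-D3(BJ)/def2-SVP in the gas phase, for geometries and harmonic frequencies too; a reaction energy here is the product side's energy less the reactant side's, taken between the separate, relaxed molecules of the two sides. The electronic reaction energy of this step, 3.1 kcal/mol, becomes -0.6 kcal/mol with zero-point energy: the correction amounts to -3.7 kcal/mol. The correction is a change in zero-point energy, the energy that every vibration keeps even at absolute zero: where one molecule splits, some of its vibrations turn into translation and rotation of the two parts, which takes from the product side's zero-point energy. Leaving the class aside and counting all 8,144 computed steps in which one molecule becomes two, none larger than 24 non-hydrogen atoms, around a median of -3.8 kcal/mol, four in five of the corrections lie from -5.0 kcal/mol to -2.4 kcal/mol; so a step of no known class is estimated by its electronic reaction energy less 3.8 kcal/mol, with 1.4 kcal/mol as the margin. Narrowed to this class (492 counted steps) the median correction is -3.6 kcal/mol and four in five fall between -3.9 kcal/mol and -3.3 kcal/mol; the step told here stands inside that range. The finer rule puts the reaction energy with zero-point energy of a further step of the class at its electronic reaction energy less 3.6 kcal/mol, margin 0.3 kcal/mol, that range's farthest reach from its median; a margin here is on the correction alone, not on the reaction energy's own accuracy. For this step the coarser estimate is -0.7 kcal/mol, the computed value -0.6 kcal/mol: 0.1 kcal/mol away, inside the coarser rule's margin of 1.4 kcal/mol. The class's rule on this step: 3.1 kcal/mol less 3.6 kcal/mol gives -0.5 kcal/mol, 0.1 kcal/mol from the computed -0.6 kcal/mol, inside the class's margin of 0.3 kcal/mol; of the two rules neither lands nearer.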